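Take the reaction `C[C:4]#[N+:1][O-:6].C[C:9](C)=[CH:5]Cl>>C[C:4]1=[N:1][O:6][C:9](C)(C)[C@@H:5]1Cl` and read off the bonds to be made and broken: C4-C5 and O6-C9 have to be made, and no link between two atoms on the left is broken outright. As drawn, from left to right, this step is a 1,3-dipolar cycloaddition of a nitrile oxide to an alkene.

What do you have on the left? The nitrile oxide is a chain of three reacting atoms, C4, N1 and O6, with a methyl group on C4. C4 is joined to N1 by a triple bond, and N1 is joined to O6 by a single bond. N1 carries a formal positive charge and O6 a formal negative charge, so the molecule as a whole is neutral.

And the partner? The alkene has its double bond between C5 and C9. C9 bears two methyl groups, while C5 bears one hydrogen and one chlorine. The two ends of the alkene differ, so you have to read the pairing from the labels. C4 becomes bonded to C5, the carbon with the chlorine, and O6 becomes bonded to C9, the carbon with the two methyl groups.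

What becomes of the bonds already there? C4-N1 drops to a double bond, and C5-C9 drops to a single bond. N1 and O6 are joined by a single bond on both sides as drawn.

The two new bonds close a ring of five atoms, and the formal charges are gone. In that ring, C4 keeps its methyl group, C9 keeps its two methyl groups, and C5 keeps its hydrogen and chlorine and is drawn with a defined configuration.

Counted from the separated molecules; in this class two molecules meet at the saddle point; all at B3LYP-D3(BJ)/def2-SVP, geometries and harmonic frequencies too, as ideal gases at 298.15 K and 1 atm each. A Gibbs free energy of activation adds to the electronic barrier the changes in zero-point energy, thermal enthalpy and, times minus the temperature, entropy. A correction of +12.6 kcal/mol leads from 10.3 kcal/mol in electronic energy to 22.9 kcal/mol in free energy. By itself the entropy term is +12.4 kcal/mol: two molecules that moved freely are one unit at the saddle point, and that motion is now vibration. Four in five of 1,460 counted reactions of the class show a correction from +11.6 kcal/mol to +14.5 kcal/mol, median +13.2 kcal/mol; here it lies inside that range. What to try on a further reaction of the class: add 13.2 kcal/mol, allow a margin of 1.6 kcal/mol; at least four cases in five stayed inside that. Here: 23.5 kcal/mol by the sum, 22.9 kcal/mol by the calculation: 0.6 kcal/mol apart, inside the margin.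

How often such an estimate holds was counted on some computed cases of the class; for further cases it may hold less often.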